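The six-membered ring of `O=[S@@:9]1[CH2:7][C:4](c2cccc(F)c2)=[CH:6][CH2:8][O:2]1` holds S9, O2, C8, C6, C4 and C7. S9 carries a second oxygen outside the ring and is bonded to O2 and C7. C4 carries the fluorophenyl group and is doubly bonded to C6. The methylene carbon C7 sits between S9 and C4, and the methylene carbon C8 sits between O2 and C6.

What does the step do to these atoms? The reaction as drawn is `O=[S@@:9]1[CH2:7][C:4](c2cccc(F)c2)=[CH:6][CH2:8][O:2]1>>O=[S:9]=[O:2].Fc1cccc([C:4](=[CH2:7])[CH:6]=[CH2:8])c1`. As drawn, from left to right, this step is a retro-hetero-Diels-Alder loss of sulfur dioxide from a sultine to a diene. C7-S9 and C8-O2 break. C7-C4, C6-C8 and O2-S9 each rise to a double bond, and C4-C6 drops to a single bond.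

What should the bond balance be? The forecaster reasoned that two lost single bonds would be repaid by a new sulfur-oxygen pi bond and a new carbon-carbon pi bond. It reasoned that conjugation in the diene and with the aryl ring should add stabilization. The products should therefore lie mildly below the reactant in electronic energy. The forecaster expected the breaking of two single bonds to cost energy on the way up. It expected aryl conjugation to keep that cost in check.

How high is the climb? Unless something else is named, an energy here is an electronic energy at ωB97M-V/def2-TZVP on geometries from B3LYP-D3(BJ)/def2-SVP in the gas phase, and a barrier is counted from the reactant at its lowest located minimum. The reacting atoms form a ring of six atoms at the transition state, on an exo path. For this path the calculation gives a barrier of 25.5 kcal/mol in electronic energy above the reactant at its lowest located minimum at ωB97M-V/def2-TZVP//B3LYP-D3(BJ)/def2-SVP in the gas phase. The blind forecast of 31.0 kcal/mol for the barrier in electronic energy above the reactant at its lowest located minimum at ωB97M-V/def2-TZVP//B3LYP-D3(BJ)/def2-SVP in the gas phase lies 5.5 kcal/mol over the calculated value.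

What happens to that figure when the kind of energy changes? Zero-point energy is the vibrational energy a molecule keeps even at its lowest vibrational level. With it the climb comes out as a barrier of 23.6 kcal/mol in electronic energy with zero-point energy above the reactant at its lowest located minimum at ωB97M-V/def2-TZVP//B3LYP-D3(BJ)/def2-SVP in the gas phase. Enthalpy gives a barrier of 23.8 kcal/mol in enthalpy above the reactant at its lowest located minimum at ωB97M-V/def2-TZVP//B3LYP-D3(BJ)/def2-SVP in the gas phase. Free energy then brings a barrier of 23.4 kcal/mol in free energy (harmonic, 1 atm) above the reactant at its lowest located minimum at ωB97M-V/def2-TZVP//B3LYP-D3(BJ)/def2-SVP in the gas phase. The low modes come next, with a barrier of 23.5 kcal/mol in free energy (low modes after Grimme, 1 atm) above the reactant at its lowest located minimum at ωB97M-V/def2-TZVP//B3LYP-D3(BJ)/def2-SVP in the gas phase. The last choice is the standard state, which brings a barrier of 23.4 kcal/mol in free energy (harmonic, 1 M) above the reactant at its lowest located minimum at ωB97M-V/def2-TZVP//B3LYP-D3(BJ)/def2-SVP in the gas phase and then a barrier of 23.5 kcal/mol in free energy (low modes after Grimme, 1 M) above the reactant at its lowest located minimum at ωB97M-V/def2-TZVP//B3LYP-D3(BJ)/def2-SVP in the gas phase.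

Where does the step lead? The path ends on a reaction energy of 5.6 kcal/mol in electronic energy between the minima at the two ends of the path at ωB97M-V/def2-TZVP//B3LYP-D3(BJ)/def2-SVP in the gas phase. Beside it stands a reaction energy of 7.6 kcal/mol in electronic energy between the minima at the two ends of the path at B3LYP-D3(BJ)/def2-SVP in the gas phase. Last comes a reaction energy of 9.9 kcal/mol in electronic energy between the separate, relaxed molecules of the two sides at ωB97M-V/def2-TZVP//B3LYP-D3(BJ)/def2-SVP in the gas phase. The blind forecast of -5.0 kcal/mol for the reaction energy in electronic energy between the separate, relaxed molecules of the two sides at ωB97M-V/def2-TZVP//B3LYP-D3(BJ)/def2-SVP in the gas phase lies 14.9 kcal/mol under the calculated value.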